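Bonds first. The step as drawn is `C/[N:8]=[CH:9]/[CH-:2][N+:1]#[C:7]c1ccc(F)cc1>>C[n:8]1[cH:9][cH:2][n:1][c:7]1-c1ccc(F)cc1`, and the one bond that has to form is C7-N8; none has to break. C7 carries the fluorophenyl ring and is tied to N1 by a triple bond, with a plus charge drawn on N1 and a minus charge on C2. N8 carries the methyl group and is double-bonded to C9. The open chain runs from C7 through N1, C2 and C9 to N8, and the new bond joins its two ends. The product `C[n:8]1[cH:9][cH:2][n:1][c:7]1-c1ccc(F)cc1` is neutral as drawn and holds a five-membered ring with two nitrogens. In the drawing, C2-C9 gains double-bond character, while C7-N1 and C9-N8 end as ring bonds.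

As drawn, from left to right, this step is a ring closure of a C-imidoyl nitrile ylide to an imidazole.

How high is the barrier on the way to that ring? How far does the quoted number move when the kind of energy changes, and how far when the level changes? One saddle point, several correct numbers: I want them kept apart in these notes.

For these notes, the setting, unless another is named: electronic energy, ωB97M-V/def2-TZVP//B3LYP-D3(BJ)/def2-SVP, the gas phase, with a barrier measured from the minimum at the reactant end of the path. On that footing the calculation finds a barrier that comes to 3.3 kcal/mol in electronic energy above the minimum at the reactant end of the path at ωB97M-V/def2-TZVP//B3LYP-D3(BJ)/def2-SVP in the gas phase.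

Now walk through the kinds of energy, starting from that bare number. Zero-point energy is the vibrational energy a molecule keeps even in its lowest vibrational state. With that term included, the step has a barrier that comes to 2.9 kcal/mol in electronic energy with zero-point energy above the minimum at the reactant end of the path at ωB97M-V/def2-TZVP//B3LYP-D3(BJ)/def2-SVP in the gas phase. Checked on the geometry's own level, at B3LYP-D3(BJ)/def2-SVP in the gas phase, electronic energy with zero-point energy in place of electronic energy moves the barrier, counted from the minimum at the reactant end of the path, by 0.4 kcal/mol: the two values count as about the same.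

Next rung is enthalpy, and the step shows a barrier that comes to 2.5 kcal/mol in enthalpy above the minimum at the reactant end of the path at ωB97M-V/def2-TZVP//B3LYP-D3(BJ)/def2-SVP in the gas phase. The matching check: at B3LYP-D3(BJ)/def2-SVP in the gas phase, enthalpy in place of electronic energy moves the barrier, counted from the minimum at the reactant end of the path, by 0.8 kcal/mol: the two values count as about the same.

Free energy comes after that, and the step carries a barrier that comes to 3.4 kcal/mol in free energy (harmonic, 1 atm) above the minimum at the reactant end of the path at ωB97M-V/def2-TZVP//B3LYP-D3(BJ)/def2-SVP in the gas phase. Its check: at B3LYP-D3(BJ)/def2-SVP in the gas phase, free energy (harmonic, 1 atm) in place of electronic energy moves the barrier, counted from the minimum at the reactant end of the path, by 0.1 kcal/mol: the two values count as about the same.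

Swapping the treatment of the low modes gives the step a barrier that comes to 3.3 kcal/mol in free energy (low modes after Grimme, 1 atm) above the minimum at the reactant end of the path at ωB97M-V/def2-TZVP//B3LYP-D3(BJ)/def2-SVP in the gas phase. Once more for the check, at B3LYP-D3(BJ)/def2-SVP in the gas phase, free energy (low modes after Grimme, 1 atm) in place of electronic energy moves the barrier, counted from the minimum at the reactant end of the path, by 0.0 kcal/mol: the two values count as about the same.

The last knob is the standard state, where the harmonic route has a barrier that comes to 3.4 kcal/mol in free energy (harmonic, 1 M) above the minimum at the reactant end of the path at ωB97M-V/def2-TZVP//B3LYP-D3(BJ)/def2-SVP in the gas phase. The low-mode route has a barrier that comes to 3.3 kcal/mol in free energy (low modes after Grimme, 1 M) above the minimum at the reactant end of the path at ωB97M-V/def2-TZVP//B3LYP-D3(BJ)/def2-SVP in the gas phase.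

Next, the level of theory, with the geometries untouched. Level after level on the same structures (the saddle point and the minima on both sides, from B3LYP-D3(BJ)/def2-SVP), the barrier in electronic energy above the minimum at the reactant end of the path in the gas phase reads 2.6 kcal/mol at B3LYP-D3(BJ)/def2-SVP, 2.9 kcal/mol at B3LYP-D3(BJ)/def2-TZVP, 3.0 kcal/mol at M06-2X/6-311+G(d,p), 3.6 kcal/mol at ωB97X-D/6-311+G(d,p) and 3.3 kcal/mol at ωB97M-V/def2-TZVP. Against the geometry's own level, from B3LYP-D3(BJ)/def2-SVP to B3LYP-D3(BJ)/def2-TZVP//B3LYP-D3(BJ)/def2-SVP the barrier, counted from the minimum at the reactant end of the path, moves by 0.3 kcal/mol: the two values count as about the same; both barriers are in electronic energy in the gas phase. One more pair: from B3LYP-D3(BJ)/def2-SVP to M06-2X/6-311+G(d,p)//B3LYP-D3(BJ)/def2-SVP the barrier, counted from the minimum at the reactant end of the path, moves by 0.4 kcal/mol: the two values count as about the same; both barriers are in electronic energy in the gas phase.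

And where the step leads. The step ends in a -65.8 kcal/mol reaction energy in electronic energy between the minima at the two ends of the path at ωB97M-V/def2-TZVP//B3LYP-D3(BJ)/def2-SVP in the gas phase. It also shows a -58.3 kcal/mol reaction energy in electronic energy between the minima at the two ends of the path at B3LYP-D3(BJ)/def2-SVP in the gas phase.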